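`CC(C)C[S@@:3]([S:2][CH3:1])=[O:4]`

Bonds to track, by label: H1-O4, H1-C1 and S2-S3, in `CC(C)C[S@@:3]([S:2][CH3:1])=[O:4]>>[CH2:1]=[S:2].CC(C)C[S:3][OH:4]`. As drawn, from left to right, this step is a syn elimination of a thiosulfinate over five centres, giving a thiocarbonyl compound and a sulfenic acid. H1-O4 forms, while H1-C1 and S2-S3 break: H1 passes from C1 to O4. In the reactant C1 is the carbon of a methyl group on S2. S3 is a stereocentre there, with three neighbours: S2, O4 by a double bond, and the methylene end of an isobutyl group. O4 has no other partner. C1-S2 rises to a double bond, and that product is thioformaldehyde, a methylene end on S2. S3-O4 drops to a single bond, and that product is the isobutyl sulfenic acid, with S3 between the isobutyl group and O4, and the former H1 on O4. At the saddle point the reacting atoms form a ring of five atoms. A solvent model enters by single points alone, on the geometries optimised in the gas phase; barriers are heights above the reactant at its lowest located minimum; the level is B3LYP-D3(BJ)/def2-SVP throughout, and the kind of energy is electronic. In a conductor-like polarizable continuum model of acetonitrile this step's barrier is 19.8 kcal/mol; in the SMD (solvation model based on density) continuum model of acetonitrile it is 19.4 kcal/mol: the change of model shifts the barrier by -0.4 kcal/mol. With 89 steps of this class counted, a median shift of -0.5 kcal/mol is found, and a span of -0.7 kcal/mol to -0.3 kcal/mol for eight of ten; this step belongs to those counted and lies within that span. If a further step of this class is in question, the class's rule gives that step's barrier in the SMD model of acetonitrile as the one in the conductor-like model of acetonitrile less 0.5 kcal/mol, plus or minus 0.2 kcal/mol, the farthest that the span runs from its median; the margin is as wide as the shift scatters in the class and says nothing of a model's accuracy. Taking this step as the case, 19.8 kcal/mol less 0.5 kcal/mol is 19.3 kcal/mol; the calculation in the SMD model of acetonitrile gives 19.4 kcal/mol; the gap, 0.1 kcal/mol, lies inside the margin; without the 0.5 kcal/mol of the rule the gap is 0.4 kcal/mol. A basis as small as def2-SVP describes oxidised sulfur poorly. On the same geometries the more reliable ωB97M-V/def2-TZVP puts this step's gas-phase barrier 11.4 kcal/mol higher than B3LYP-D3(BJ)/def2-SVP does.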